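`C[S:6]C.CCC[C@@H:3](C)[Br:2]`

As drawn, the sulfur S6 of the sulfide carries two methyl groups and nothing else. The carbon C3 of the bromide is a secondary centre: it carries the bromine Br2, one hydrogen, one methyl group and a propyl chain. The reaction reads `C[S:6]C.CCC[C@@H:3](C)[Br:2]>>CCC[C@H:3](C)[S+:6](C)C.[Br-:2]`. Between the two sides S6-C3 forms and C3-Br2 breaks. The left side holds two neutral molecules, and the right side holds a sulfonium cation and a bromide anion.

The step drawn here, read from left to right, is a bimolecular alkylation of a sulfide by an alkyl halide to a sulfonium salt.

From the structures one would expect the sulfide to be a moderately strong nucleophile that suits bromide as a leaving group. The forecaster reasoned that the secondary centre at C3 should push the barrier above that of a primary bromide. The two methyl groups on sulfur were expected to add a further cost at the transition state. For the reaction energy the forecaster reasoned that making ions from neutral molecules should cost energy. It thought that the carbon-sulfur bond should be weaker than the carbon-bromine bond. It expected solvation of the two ions in the continuum to recover much of that cost. The forecaster concluded that the step should be endothermic.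

Barriers are counted from the separated molecules; unless something else is named they are given in electronic energy, in a conductor-like polarizable continuum model of acetonitrile, at ωB97M-V/def2-TZVP//B3LYP-D3(BJ)/ma-def2-SVP (with p functions on hydrogen); the geometries were optimised in that medium too. The calculation arrives at a 17.9 kcal/mol barrier in electronic energy above the separated molecules at ωB97M-V/def2-TZVP//B3LYP-D3(BJ)/ma-def2-SVP (with p functions on hydrogen) in a conductor-like polarizable continuum model of acetonitrile. On the height of this climb, the blind forecast of 24.0 kcal/mol for the barrier in electronic energy above the separated molecules at ωB97M-V/def2-TZVP//B3LYP-D3(BJ)/ma-def2-SVP (with p functions on hydrogen) in a conductor-like polarizable continuum model of acetonitrile lies 6.1 kcal/mol over the calculated value.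

A second starting point is the complex of the two partners. The step then has a 21.3 kcal/mol barrier in electronic energy above the complex of the two partners at ωB97M-V/def2-TZVP//B3LYP-D3(BJ)/ma-def2-SVP (with p functions on hydrogen) in a conductor-like polarizable continuum model of acetonitrile. The two counts refer to the same saddle point, and only the reference differs. Counted from the complex of the two partners the barrier in electronic energy at B3LYP-D3(BJ)/ma-def2-SVP (with p functions on hydrogen) in a conductor-like polarizable continuum model of acetonitrile is 4.1 kcal/mol higher than counted from the separated molecules. One caution: in a basis of this size each partner borrows the other's basis functions once the two are close, which lowers the complex and the transition state by a few kcal/mol against the separated molecules (basis-set superposition).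

The next thing to vary is the method. The structures now stay fixed, and only the energy evaluated on them changes. With the saddle point and the minima on both sides kept as optimised at B3LYP-D3(BJ)/ma-def2-SVP (with p functions on hydrogen), the barrier in electronic energy above the separated molecules in a conductor-like polarizable continuum model of acetonitrile comes to 10.8 kcal/mol at B3LYP-D3(BJ)/ma-def2-SVP (with p functions on hydrogen), 11.8 kcal/mol at B3LYP-D3(BJ)/def2-TZVP, 18.4 kcal/mol at M06-2X/def2-TZVP, 15.9 kcal/mol at PBE0-D3(BJ)/def2-TZVP and 17.9 kcal/mol at ωB97M-V/def2-TZVP.

The medium is varied last, again on unchanged structures, and three continua are available. For the first, going from the gas phase to a conductor-like polarizable continuum model of dichloromethane at B3LYP-D3(BJ)/ma-def2-SVP (with p functions on hydrogen), both on the geometries optimised in a conductor-like polarizable continuum model of acetonitrile, in electronic energy, lowers the barrier, counted from the separated molecules, by 8.9 kcal/mol. For the second, going from the gas phase to a conductor-like polarizable continuum model of acetonitrile at B3LYP-D3(BJ)/ma-def2-SVP (with p functions on hydrogen), both on the geometries optimised in a conductor-like polarizable continuum model of acetonitrile, in electronic energy, lowers the barrier, counted from the separated molecules, by 10.2 kcal/mol. For the third, going from the gas phase to a conductor-like polarizable continuum model of water at B3LYP-D3(BJ)/ma-def2-SVP (with p functions on hydrogen), both on the geometries optimised in a conductor-like polarizable continuum model of acetonitrile, in electronic energy, lowers the barrier, counted from the separated molecules, by 10.4 kcal/mol.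

The step ends at the sulfonium cation and the bromide anion. The two sides show a reaction energy of -6.5 kcal/mol in electronic energy between the separate, relaxed molecules of the two sides at ωB97M-V/def2-TZVP//B3LYP-D3(BJ)/ma-def2-SVP (with p functions on hydrogen) in a conductor-like polarizable continuum model of acetonitrile. The blind forecast of 4.0 kcal/mol for the reaction energy in electronic energy between the separate, relaxed molecules of the two sides at ωB97M-V/def2-TZVP//B3LYP-D3(BJ)/ma-def2-SVP (with p functions on hydrogen) in a conductor-like polarizable continuum model of acetonitrile lies 10.5 kcal/mol over the calculated value. The path has a reaction energy of -8.3 kcal/mol in electronic energy between the minima at the two ends of the path at ωB97M-V/def2-TZVP//B3LYP-D3(BJ)/ma-def2-SVP (with p functions on hydrogen) in a conductor-like polarizable continuum model of acetonitrile. The calculation also gives a reaction energy of -8.4 kcal/mol in electronic energy between the minima at the two ends of the path at B3LYP-D3(BJ)/ma-def2-SVP (with p functions on hydrogen) in a conductor-like polarizable continuum model of acetonitrile.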